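Two bonds have to break in `CO[C@@:11]12[CH:2]=[CH:6][C@@H:1]([CH2:3][CH2:5]1)[C:10](C#N)=[C:4]2C>>CO[c:11]1[cH:2][cH:6][cH:1][c:10](C#N)[c:4]1C.[CH2:3]=[CH2:5]`: C11-C5 and C1-C3. Is any bond made? Between atoms that stand apart in the reactant, the drawing shows none. C3-C5 rises to a double bond, and that two-carbon unit leaves as a molecule of its own.

Read the reactant with care. C11 and C1 are the bridgeheads, and three two-carbon bridges join them: one through C2 and C6, one through C3 and C5, one through C10 and C4. C11 bears the methoxy group, C10 the cyano group and C4 the methyl group. Once the bridge through C3 and C5 has gone, the six atoms C11, C2, C6, C1, C10 and C4 remain as the ring of `COc1cccc(C#N)c1C`.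

As drawn, from left to right, this step is a retro-Diels-Alder loss of an alkene from a bicyclooctadiene to an arene.

The saddle point and the minima on both sides are optimised at B3LYP-D3(BJ)/def2-SVP; each other level here is a single point on those structures. What has to be known? How high is the barrier on these structures at each level? What does each level give for the reaction energy? And how far does each barrier stand from the one at the level of the geometry?

For the energies, what follows is electronic energy at B3LYP-D3(BJ)/def2-SVP in the gas phase wherever nothing else is named, with each barrier counted from the reactant at its lowest located minimum.

In the calculation, the path from the reactant crosses a barrier in electronic energy above the reactant at its lowest located minimum at B3LYP-D3(BJ)/def2-SVP in the gas phase that comes to 26.8 kcal/mol. Is that figure tied to its level? The same structures carry a barrier in electronic energy above the reactant at its lowest located minimum at B3LYP/def2-SVP//B3LYP-D3(BJ)/def2-SVP in the gas phase that comes to 27.7 kcal/mol. A third level on them brings a barrier in electronic energy above the reactant at its lowest located minimum at PBE0-D3(BJ)/def2-SVP//B3LYP-D3(BJ)/def2-SVP in the gas phase that comes to 32.3 kcal/mol. The remaining level brings a barrier in electronic energy above the reactant at its lowest located minimum at ωB97X-D/def2-TZVP//B3LYP-D3(BJ)/def2-SVP in the gas phase that comes to 33.3 kcal/mol.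

Now the two ends of the step, with the molecules apart. What separates them? The level of the geometry arrives at a -2.4 kcal/mol reaction energy in electronic energy between the separate, relaxed molecules of the two sides at B3LYP-D3(BJ)/def2-SVP in the gas phase. Beside it stands a -10.5 kcal/mol reaction energy in electronic energy between the separate, relaxed molecules of the two sides at B3LYP/def2-SVP//B3LYP-D3(BJ)/def2-SVP in the gas phase. The third level reports a 7.2 kcal/mol reaction energy in electronic energy between the separate, relaxed molecules of the two sides at PBE0-D3(BJ)/def2-SVP//B3LYP-D3(BJ)/def2-SVP in the gas phase. The remaining level reports a -0.7 kcal/mol reaction energy in electronic energy between the separate, relaxed molecules of the two sides at ωB97X-D/def2-TZVP//B3LYP-D3(BJ)/def2-SVP in the gas phase.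

Back to the barrier: what does each level change against the level of the geometry? For the dispersion term, at B3LYP-D3(BJ)/def2-SVP, in electronic energy, the D3(BJ) dispersion term moves the barrier, counted from the reactant at its lowest located minimum, by 0.9 kcal/mol, which counts as about the same. Turning to the third level, in electronic energy in the gas phase, the change from B3LYP-D3(BJ)/def2-SVP to PBE0-D3(BJ)/def2-SVP//B3LYP-D3(BJ)/def2-SVP raises the barrier, counted from the reactant at its lowest located minimum, by 5.5 kcal/mol. And for the remaining level, in electronic energy in the gas phase, the change from B3LYP-D3(BJ)/def2-SVP to ωB97X-D/def2-TZVP//B3LYP-D3(BJ)/def2-SVP raises the barrier, counted from the reactant at its lowest located minimum, by 6.5 kcal/mol.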